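`C[C:6](C)=[S+:8][O-:1].O=C/[CH:2]=[CH:7]/C(F)(F)F>>C[C:6]1(C)[S:8][O:1][C@H:2](C=O)[C@H:7]1C(F)(F)F`

`C[C:6](C)=[S+:8][O-:1].O=C/[CH:2]=[CH:7]/c1ccco1>>C[C:6]1(C)[S:8][O:1][C@@H:2](C=O)[C@@H:7]1c1ccco1`

Each of the two reactions drawn here, read from left to right, is a 1,3-dipolar cycloaddition of a sulfine (a thiocarbonyl oxide) to an alkene.

Common to both reactions is the dipole: a sulfine whose carbon, C6, carries two methyl groups and is double-bonded to S8. S8 bears a formal positive charge and is joined to O1, which bears a formal negative charge. Common as well is the alkene's double bond C7-C2, with a formyl group on C2. In the trifluoromethyl member, the group on C7 is a trifluoromethyl group. In the 2-furyl member, it is a furan ring attached through the carbon next to the ring oxygen. This group is the one change between the members, and it sits directly on C7, an atom that gains a bond. In each member, two bonds form, C6-C7 and O1-C2, and no drawn bond breaks. C6-S8 drops to a single bond, and so does C7-C2. S8 and O1 remain joined. Each product is a neutral five-membered ring of C6, S8, O1, C2 and C7. Every substituent stays on its atom, which leaves the formyl group outside the ring, and C2 and C7 are stereocentres as drawn.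

The numbers compared are electronic energies in the gas phase; the two barriers have the same kind of zero: the separated molecules; no structure is optimised anew for either level: the geometries are those of B3LYP-D3(BJ)/def2-SVP; two barriers that lie 1.0 kcal/mol or less apart count as too close to call. Each member's transition state is the endo one; the exo paths are not compared here. At B3LYP-D3(BJ)/def2-SVP the calculation gives 10.1 kcal/mol for the trifluoromethyl member and 15.0 kcal/mol for the 2-furyl member, a gap of 4.9 kcal/mol with the trifluoromethyl member as the lower. At B3LYP-D3(BJ)/def2-TZVP one finds a barrier of 21.4 kcal/mol for the trifluoromethyl member and of 25.3 kcal/mol for the 2-furyl member: the trifluoromethyl member has the lower barrier, by 3.9 kcal/mol. With the change of level the trifluoromethyl member's barrier moves by +11.3 kcal/mol and the 2-furyl member's by +10.3 kcal/mol; the gap, the 2-furyl member's barrier less the trifluoromethyl member's, goes from +4.9 kcal/mol to +3.9 kcal/mol: a move of 1.0 kcal/mol. Across 436 counted pairs of 356 reactions in this class, a gap moves by 0.9 kcal/mol in the median where a barrier moves by 9.1 kcal/mol (sizes alone), and by 1.5 kcal/mol or less in eight pairs of ten; among the 297 pairs with a called gap at B3LYP-D3(BJ)/def2-SVP the order is the same at B3LYP-D3(BJ)/def2-TZVP for 243, the other way round for none and too close to call for 54; this pair is among those counted. When a further pair of the class is taken up, take the gap at B3LYP-D3(BJ)/def2-SVP as the estimate of the gap at B3LYP-D3(BJ)/def2-TZVP, usually to within 1.5 kcal/mol; against a gap's 0.9 kcal/mol, a barrier's own median move is 9.1 kcal/mol: twice as much or more; how true either level is lies outside these numbers. With 1.0 kcal/mol, the move of this pair's gap lies within the allowance of 1.5 kcal/mol; the trifluoromethyl member has the lower barrier at B3LYP-D3(BJ)/def2-SVP and at B3LYP-D3(BJ)/def2-TZVP alike: the order holds.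

How often such an estimate holds was counted on some computed cases of the class; for further cases it may hold less often.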